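One starting structure, `C[Si](C)(C)C/[CH:3]=[CH:5]/[CH2:1][O:8][CH:4]=[CH2:9]`, opens two rival paths, and both run through a ring of six reacting atoms. Read around that ring from the oxygen: O8 is bonded to C1, a methylene carbon; C5 and C3 are the two carbons of the internal double bond; C9 is the terminal carbon of the vinyl group, and C4 is the vinyl carbon bonded to O8. C3 also carries the trimethylsilylmethyl group. On either path C9-C3 forms and O8-C1 breaks. In the same step, C4-O8 rises to a double bond and C1-C5 rises to a double bond, while C9-C4 and C5-C3 each drop to a single bond. C4 and O8 end as an aldehyde group, C1 and C5 end as a terminal vinyl group, and C3 ends bonded to C9.

These bond changes are common to both paths. What differs is the shape of the ring at the transition state: chair on one path, boat on the other. The chair path ends in `[CH2:1]=[CH:5][C@@H:3]([CH2:9][CH:4]=[O:8])C[Si](C)(C)C`, the boat path in `[CH2:1]=[CH:5][C@H:3]([CH2:9][CH:4]=[O:8])C[Si](C)(C)C`, and these two drawings are mirror images; the configuration drawn at C3 is arbitrary, as each path gives both enantiomers. Three questions are then open. How far has the breaking bond come at each transition state, and has it gone further than the forming bond? How high is each barrier? What sets the two transition states apart?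

For the progress of each bond, the bond orders are of Wiberg's kind, in the IAO basis, at B3LYP-D3(BJ)/def2-SVP. The chair path comes first. O8-C1 has covered 58% of the way to its product bond order at the chair transition state, and at the chair transition state, O8-C1 is further along than C9-C3. The boat path raises the same question for the same pair of bonds. O8-C1 has covered 64% of the way to its product bond order at the boat transition state, and at the boat transition state, O8-C1 is further along than C9-C3. For the place of each saddle point along its path, the calculation finds that the transition state is central in both paths.

Both saddle points can now be set against the shared reactant. Unless something else is named, an energy here is an electronic energy at ωB97M-V/def2-TZVP on geometries from B3LYP-D3(BJ)/def2-SVP in the gas phase, and a barrier is counted from the reactant at its lowest located minimum. Between the two saddle points, from the chair path to the boat path the barrier in electronic energy above the reactant at its lowest located minimum at ωB97M-V/def2-TZVP//B3LYP-D3(BJ)/def2-SVP in the gas phase goes up by 4.3 kcal/mol, from 32.7 kcal/mol to 37.0 kcal/mol. Of the two computed routes from this reactant, the chair path is favoured over the boat path, of the paths computed.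

What separates the two transition states? How evenly are the bond changes balanced at each one? The synchronicity at the boat transition state, 0.62, is smaller than that at the chair transition state, 0.69. Do the paths also differ in the overall progress of their bonds? The two paths are about the same in the mean share of their change in bond order that the two forming and breaking bonds have made and the share of its change in bond order that C9-C3 has made, all at the transition state. The two products have the same connectivity, and the energies of the two ends come next: the reaction energy in electronic energy between the separate, relaxed molecules of the two sides at ωB97M-V/def2-TZVP//B3LYP-D3(BJ)/def2-SVP in the gas phase on the chair path, -13.5 kcal/mol, and that on the boat path, -13.5 kcal/mol, are about the same. A second pair of barriers completes the comparison: the barrier in electronic energy above the reactant at its lowest located minimum at B3LYP-D3(BJ)/def2-SVP in the gas phase on the chair path, 27.4 kcal/mol, is lower than that on the boat path, 30.6 kcal/mol.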